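`FC(F)(F)c1ccc(/[CH:9]=[CH:4]/[CH2:2][SiH3:3])cc1>>FC(F)(F)c1ccc([C@@H:9]([CH:4]=[CH2:2])[SiH3:3])cc1`

`C[Si](C)(C)/[CH:9]=[CH:4]/[CH2:2][SiH3:3]>>C[Si](C)(C)[C@@H:9]([CH:4]=[CH2:2])[SiH3:3]`

The two reactions shown share their class: either one, taken from left to right as drawn, is a 1,3-silyl shift of an allylsilane.

The single change between the two structures is the group on C9: the 4-(trifluoromethyl)phenyl member carries a 4-(trifluoromethyl)phenyl ring there, and the trimethylsilyl member carries a trimethylsilyl group. On the left-hand side of each reaction stands an allylsilane with the three-carbon chain C2, C4, C9. C2 is a methylene carbon bearing the silyl group with Si3, and C4 and C9 are joined by a trans double bond. On the right-hand side stands the isomer in which C9 is a saturated stereocentre bearing Si3, the varied group, one hydrogen and C4, while C2 is the terminal methylene of a vinyl group. In both members the right-hand side has the bond Si3-C9, which the left-hand side lacks, and Si3-C2 is gone. C4-C9 drops to a single bond, and C2-C4 rises to a double bond. The varied group is attached directly to C9, an atom whose bonds change, on each side. In the 4-(trifluoromethyl)phenyl member a ring carbon makes that attachment, and the trifluoromethyl group stands further off, at the para position of the ring. In the trimethylsilyl member a silicon atom distinct from Si3 makes the attachment, and its three methyl groups stand further off.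

Either member's reaction energy is a difference between the reactant and the product, each at its lowest located minimum: right-hand side less left-hand side; only the medium changes; the reaction energies stay electronic and at B3LYP-D3(BJ)/def2-SVP; the structures of reactants and products were optimised once, in the gas phase, and both media use them; lower means further towards the negative; at 1.0 kcal/mol or less apart, two reaction energies are too close to call. The reaction energies in the gas phase are 6.5 kcal/mol (the 4-(trifluoromethyl)phenyl member) and -0.7 kcal/mol (the trimethylsilyl member), so that the trimethylsilyl member lies 7.2 kcal/mol lower. Taken in a conductor-like polarizable continuum model of toluene, the reaction energy is 6.5 kcal/mol in the 4-(trifluoromethyl)phenyl member's case and -0.8 kcal/mol in the trimethylsilyl member's; the difference comes to 7.3 kcal/mol, and the lower value belongs to the trimethylsilyl member. Run the trimethylsilyl member's reaction forwards and the 4-(trifluoromethyl)phenyl member's backwards, on paper: the energy of that exchange is the trimethylsilyl member's reaction energy less the 4-(trifluoromethyl)phenyl member's. The 4-(trifluoromethyl)phenyl member's reaction energy shifts by 0.0 kcal/mol between the gas phase and the conductor-like model of toluene; the trimethylsilyl member's shifts by -0.1 kcal/mol; the difference was -7.2 kcal/mol and becomes -7.3 kcal/mol: a change of 0.1 kcal/mol. The count for this class covers 241 pairs built from 183 reactions: one reaction energy shifts by 0.1 kcal/mol and a pair's difference by 0.1 kcal/mol (median sizes); in eight pairs out of ten the difference changes by 0.3 kcal/mol at most; for the 133 pairs that can be ranked in the gas phase, the ranking in the conductor-like model of toluene is the same in 127, reversed in none and too close to call in 6; this pair is part of that count. In the case of one more pair from this class, take the difference as it stands in the gas phase and use that value in the conductor-like model of toluene: eight pairs out of ten stay within 0.3 kcal/mol; the lower member stays the lower in 127 of 133 pairs that can be ranked; here the difference is no steadier than a single reaction energy, whose median shift is 0.1 kcal/mol against 0.1 kcal/mol; the 0.3 kcal/mol reflects how the differences scatter, not how accurate the continuum model is. Held against that rule, this pair's difference changes by 0.1 kcal/mol, within the rule's 0.3 kcal/mol; in the gas phase as in the conductor-like model of toluene, the lower reaction energy belongs to the trimethylsilyl member.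

How often such an estimate holds was counted on some computed cases of the class; for further cases it may hold less often.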